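`C1=[N:6][C@H:10]2[CH2:12][C@H:7]2O1`
`C1=N[C@H:10]2C[C@H:7]2[O:11]1`
`[C@@H]12[N:6]=[CH:2][O:11][C@@H:7]1[CH2:12]2`

Look at the reactant before anything else: `C1=N[C@H]2C[C@H]2O1`. A three-membered carbon ring shares one edge with a five-membered ring that holds an oxygen atom and a carbon-nitrogen double bond. Now put the labels on. C10 and C7 are the two shared carbons, and the methylene carbon C12 bridges them. C10 is bonded to N6, and C7 is bonded to O11. C2 sits between N6 and O11 and is drawn with a double bond to N6.

Which bonds does each of the seven channels touch? In channel 5, C12-C10 breaks and C7-C10 breaks, and the product is the open chain `[CH-:10]=[N+:6]=CO[CH:7]=[CH2:12]`. In channel 2, C7-C10 breaks, C7-H7 breaks and C10-H7 forms; the product is `[C-:7]1=[O+:11]C=N[CH2:10]C1`. In channel 7, C12-H12 breaks, N6-H12 forms and C7-O11 breaks; the product is `[O:11]=[CH:2][NH:6]C1[CH:12]=[CH:7]1`. In channel 3, O11-C2 breaks and C7-C10 breaks, and you get `[CH-:2]=[N+:6]=[CH:10]C[CH:7]=[O:11]`. In channel 4 only a hydrogen changes partner: C10-H10 breaks and N6-H10 forms. In channel 6, C10-H10 breaks, C7-H10 forms and C7-C10 breaks. In channel 1, C7-H7 breaks, C12-H7 forms and C12-C7 breaks.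

What would you expect from the structures alone? The forecaster reasoned that channel 3 should have the smallest barrier, because opening the small ring and making a carbonyl group would help it. Next it expected the three channels that break one bond of the small ring while a hydrogen shifts: channel 1, then channel 2, then channel 6. The forecaster thought that channel 1 would gain from keeping the five-membered ring, that channel 2 would be somewhat worse for its ring expansion, and that channel 6 would suffer from a cumulated unit inside a ring. Channel 4 was expected to come above these, as a bare hydrogen shift through a tight transition state with no ring opened. The forecaster argued that channel 7 should lie above channel 4, since it would trade the small ring for an unsaturated one. The forecaster reasoned that channel 5 would lose the most bonding and should have the highest barrier.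

A word on the energies: what follows is electronic energy at ωB97X-D3/def2-TZVP in the gas phase wherever nothing else is named, with each barrier counted from the reactant as the data set optimised it. The energies at ωB97X-D3/def2-TZVP are those of the data set of Grambow, Pattanaik and Green; the set checked for each saddle point that the motion of the imaginary mode fits the bonds that change and reports no path followed down from any of them; bond orders, charges and any energy named at B3LYP-D3(BJ)/def2-SVP are ours, on the data set's geometries. Now the barriers. The blind forecast that the barriers would rise in the order channel 3, channel 1, channel 2, channel 6, channel 4, channel 7 and channel 5 does not hold: in rising order of the barrier in electronic energy at ωB97X-D3/def2-TZVP in the gas phase (above the reactant as the data set optimised it): channel 3, 50.4 kcal/mol; channel 5, 59.5 kcal/mol, and channel 1, 60.3 kcal/mol, about the same; channel 2, 63.6 kcal/mol; channel 6, 68.8 kcal/mol; channel 7, 89.8 kcal/mol; channel 4, 93.7 kcal/mol. For two of them, the barrier in electronic energy at ωB97X-D3/def2-TZVP in the gas phase (above the reactant as the data set optimised it) of channel 5 lies 9.1 kcal/mol above that of channel 3. No winner is named among these channels: the data set holds further channels from this reactant that are not told here.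

How far has each bond changed at its saddle point? For that you need a measure: the bond orders are of Wiberg's kind, in the IAO basis and the charges are IAO charges, at B3LYP-D3(BJ)/def2-SVP on the data set's geometries. Take channel 5: C12-C10 has made 73% of its change in bond order at the transition state of channel 5, and C7-C10 has made 88% of its change in bond order. At the transition state of channel 5, C12-C10 is less advanced than C7-C10, and the transition state of channel 5 is late. The hydrogen of channel 2 is H7, bonded to C7 in the reactant and to C10 in the product. There C10-H7 has made 58% of its change in bond order at the transition state of channel 2, C7-H7 has made 61% of its change in bond order and C7-C10 has made 62% of its change in bond order. The transition state of channel 2 is late. Channel 7 has three bonds to ask about: N6-H12 has made 64% of its change in bond order at the transition state of channel 7, C12-H12 has made 69% of its change in bond order and C7-O11 has made 25% of its change in bond order. At the transition state of channel 7, C7-O11 is less advanced than N6-H12, and the transition state of channel 7 is central. What about channel 3? In the calculation O11-C2 has made 66% of its change in bond order at the transition state of channel 3, and C7-C10 has made 77% of its change in bond order; the transition state of channel 3 is late. For the hydrogen shift of channel 4, N6-H10 has made 60% of its change in bond order at the transition state of channel 4, and C10-H10 has made 66% of its change in bond order; the transition state of channel 4 is late. Channel 6 comes next: C7-H10 has made 50% of its change in bond order at the transition state of channel 6, C10-H10 has made 54% of its change in bond order and C7-C10 has made 55% of its change in bond order. The transition state of channel 6 is central. That leaves channel 1, where C12-H7 has made 41% of its change in bond order at the transition state of channel 1, C7-H7 has made 45% of its change in bond order and C12-C7 has made 43% of its change in bond order. The transition state of channel 1 is central. Finally, set the product sides beside one another, in rising order of the reaction energy in electronic energy at ωB97X-D3/def2-TZVP in the gas phase (between the two sides as the data set optimised them): channel 7, 19.6 kcal/mol; channel 1, 33.0 kcal/mol; channel 3, 36.1 kcal/mol; channel 2, 43.8 kcal/mol; channel 6, 48.0 kcal/mol; channel 5, 54.4 kcal/mol; channel 4, 57.2 kcal/mol.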